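`CCC[C:5]([CH:9]=[CH2:7])=[CH2:8].N#C[C:3]#[C:2]C#N`

Groups at the reacting atoms, as drawn: C7 and C8 are the two methylene ends of a diene, C9 carries one hydrogen, and C5 carries a propyl chain; C2 and C3 are the two alkyne carbons, each bearing a cyano group. The whole step, for reference: `CCC[C:5]([CH:9]=[CH2:7])=[CH2:8].N#C[C:3]#[C:2]C#N>>CCC[C:5]1=[CH:9][CH2:7][C:3](C#N)=[C:2](C#N)[CH2:8]1`. The step drawn here, read from left to right, is a Diels-Alder reaction with an alkyne as the dienophile.

Left side, two molecules. `CCC[C:5]([CH:9]=[CH2:7])=[CH2:8]` is a four-carbon diene chain with the propyl group on the inner carbon C5: its double bonds are C5-C8 and C7-C9, and the single bond C9-C5 joins them. `N#C[C:3]#[C:2]C#N` is dicyanoacetylene, a chain of four carbons capped by a nitrogen at each end, with C3-C2 as its central triple bond. Right side, one molecule: `CCC[C:5]1=[CH:9][CH2:7][C:3](C#N)=[C:2](C#N)[CH2:8]1`, a six-membered carbon ring made of C2, C3, C5, C7, C8 and C9. Two bonds form: C7-C3 ties one methylene end to one alkyne carbon, and C8-C2 ties the other methylene end to the other alkyne carbon. No bond is lost outright. C5-C8 drops to a single bond, C7-C9 drops to a single bond, C9-C5 rises to a double bond, and C3-C2 drops to a double bond.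

The comparison is of electronic energies in the gas phase; the geometries come from B3LYP-D3(BJ)/def2-SVP and stay the same at both levels; a reaction energy is the difference between the separate, relaxed molecules of the two sides. From B3LYP-D3(BJ)/def2-SVP to B3LYP-D3(BJ)/def2-TZVP this step's reaction energy goes from -69.1 kcal/mol to -63.8 kcal/mol, a shift of +5.3 kcal/mol. In this class, with 121 steps counted, the median shift is +5.7 kcal/mol, with eight of ten between +4.9 kcal/mol and +8.3 kcal/mol; this step is among those counted and lies inside that span. For a further step of this class, the class's rule gives its reaction energy at B3LYP-D3(BJ)/def2-TZVP as the one at B3LYP-D3(BJ)/def2-SVP plus 5.7 kcal/mol; the margin is 2.6 kcal/mol, that span's farthest reach from its median; it is the shift's spread that the margin measures: how near either level comes to the true value is another matter. Worked on this step, -69.1 kcal/mol plus 5.7 kcal/mol makes -63.4 kcal/mol, against -63.8 kcal/mol at B3LYP-D3(BJ)/def2-TZVP, 0.4 kcal/mol away, inside the margin.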